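`C/[N+:2]([CH2-:3])=[CH:10]/[C:5](C)=[O:6].FC(F)(F)[C:8]#[CH:9]>>C[N:2]1[CH2:3][C:8](C(F)(F)F)=[CH:9][C@@H:10]1[C:5](C)=[O:6]`

`C=C/[CH:10]=[N+:2](/C)[CH2-:3].FC(F)(F)[C:8]#[CH:9]>>C=C[C@H:10]1[N:2](C)[CH2:3][C:8](C(F)(F)F)=[CH:9]1`

One class holds both reactions shown: taken from left to right as drawn, either one is a 1,3-dipolar cycloaddition of an azomethine ylide to an alkyne.

Same in both the acetyl member and the vinyl member: the alkyne on the left-hand side, with its trifluoromethyl group on C8 and a hydrogen on C9, and the ylide core beside it. In that core, N2 carries a methyl group and the formal plus charge, C3 is the methylene end with the formal minus charge, and N2 is double-bonded to C10. On the right-hand side, each member has a neutral five-membered ring running N2, C3, C8, C9, C10, and both formal charges are gone. Two bonds form, C10-C9 and C3-C8, and they close that ring. No bond breaks as drawn. C9-C8, triple on the left-hand side, is a double bond in the ring. The double bond between N2 and C10 drops to a single bond. The one group that changes sits directly on C10, an atom with a new bond, on both sides of each reaction. In the acetyl member it is an acetyl group, joined through its carbonyl carbon C5, which bears O6. In the vinyl member it is a vinyl group, joined through one of its two carbons.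

The four reaction energies are electronic energies, computed for the gas phase; at neither level is a structure relaxed again: reactants and products stand as optimised at B3LYP-D3(BJ)/def2-SVP; a difference of 1.0 kcal/mol or less is too close to call; above that, the lower reaction energy is the more negative or less positive one; right-hand side less left-hand side, taken between the separate, relaxed molecules of the two sides: that is either member's reaction energy.

The reaction energies at M06-2X/def2-TZVP are -74.2 kcal/mol (the acetyl member) and -84.7 kcal/mol (the vinyl member): a difference of 10.5 kcal/mol, and the vinyl member lies lower.

At ωB97M-V/def2-TZVP the acetyl member shows a reaction energy of -78.8 kcal/mol, the vinyl member one of -90.4 kcal/mol: a difference of 11.6 kcal/mol, and the vinyl member lies lower.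

On paper, the vinyl member's reaction forwards and the acetyl member's backwards add up to an exchange, whose energy is the vinyl member's reaction energy less the acetyl member's.

As the level changes, the acetyl member's reaction energy shifts by -4.6 kcal/mol, the vinyl member's by -5.7 kcal/mol; the difference reads -10.5 kcal/mol at M06-2X/def2-TZVP and -11.6 kcal/mol at ωB97M-V/def2-TZVP and so changes by 1.1 kcal/mol.

For 545 pairs from 374 reactions of the class, by size, reaction energies shift by 5.4 kcal/mol in the median and differences change by 0.3 kcal/mol; eight in ten differences change by no more than 0.9 kcal/mol; a lower member can be named at M06-2X/def2-TZVP in 467 pairs: at ωB97M-V/def2-TZVP the same member is lower in 461, the other in none, and the call is too close in 6; that count includes this pair.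

Looking ahead to the next pair of this class, no correction is applied: the difference at M06-2X/def2-TZVP is taken over at ωB97M-V/def2-TZVP, and eight times out of ten that misses by 0.9 kcal/mol or less; the ranking is kept in 461 of 467 ranked pairs; the 0.3 kcal/mol of a difference compares with 5.4 kcal/mol for a reaction energy on its own: at least double; what is measured is the change of level, not the error of either level.

This pair: a change of 1.1 kcal/mol in the difference, outside the 0.9 kcal/mol that covers eight pairs in ten; at M06-2X/def2-TZVP as at ωB97M-V/def2-TZVP, the lower reaction energy belongs to the vinyl member.

How often such an estimate holds was counted on some computed cases of the class; for further cases it may hold less often.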